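`FC(F)[CH2:1][OH:6].CCCC[C:9](C)=[O:7]>>FC(F)[CH:1]=[O:6].CCCC[C@H:9](C)[OH:7]`

`FC(F)[CH2:1][OH:6].C[C:9](CC1OCCO1)=[O:7]>>FC(F)[CH:1]=[O:6].C[C@H:9](CC1OCCO1)[OH:7]`

The two reactions drawn here belong to one class: read from left to right, each is an uncatalysed transfer of two hydrogens from an alcohol to a carbonyl group.

Same in both: the alcohol. Its C1 carries O6, H1, a second hydrogen and a difluoromethyl group, and O6 carries H6. Same too: the ketone's reacting part, the carbonyl carbon C9 double-bonded to O7, with a methyl group on C9. The bond changes are also shared by the propyl member and the 1,3-dioxolan-2-yl member: H1-C1 and O6-H6 break, H1-C9 and H6-O7 form. C1-O6 rises to a double bond and C9-O7 drops to a single bond.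

The remaining substituent on C9 is a methylene, and that methylene carries the one changed group. In the propyl member the group is a straight propyl chain. In the 1,3-dioxolan-2-yl member it is a saturated ring of five atoms, two of them oxygen, linked through the carbon between those two oxygens. Position: the changed group is neither on a reacting atom nor next to one, with the methylene between it and C9.

Products: in both members, an aldehyde from the alcohol. From the ketone comes a secondary alcohol, with C9 a stereocentre bearing H1, O7, the methyl group and the methylene.

The two barriers have the same kind of zero: the separated molecules; the energies in both media rest on the geometries optimised in the gas phase; every barrier below is an electronic energy at B3LYP-D3(BJ)/def2-SVP; no lower barrier is named where the two lie within 1.0 kcal/mol.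

In the gas phase one finds a barrier of 25.1 kcal/mol for the propyl member and of 22.5 kcal/mol for the 1,3-dioxolan-2-yl member: the 1,3-dioxolan-2-yl member has the lower barrier, by 2.6 kcal/mol.

For the propyl member the barrier in a conductor-like polarizable continuum model of acetonitrile is 27.6 kcal/mol, for the 1,3-dioxolan-2-yl member it is 25.5 kcal/mol; the gap is 2.1 kcal/mol, and the lower barrier is the 1,3-dioxolan-2-yl member's.

With the change of medium the propyl member's barrier moves by +2.5 kcal/mol and the 1,3-dioxolan-2-yl member's by +3.0 kcal/mol: the gap (the 1,3-dioxolan-2-yl member's barrier less the propyl member's) goes from -2.6 kcal/mol to -2.1 kcal/mol and so moves by 0.5 kcal/mol.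

Across 271 counted pairs of 267 reactions in this class, the median size of a barrier's move is 2.4 kcal/mol, that of a gap's move 0.4 kcal/mol; 0.9 kcal/mol or less is the move of eight gaps in ten; taken over the 163 pairs whose gap is called in the gas phase: the same order in the conductor-like model of acetonitrile in 133, the other order in none, too close to call in 30; the class's count takes in this pair too.

With a further pair of the class in view, the estimate of the gap in the conductor-like model of acetonitrile is the gap in the gas phase, to within 0.9 kcal/mol in eight cases of ten; the barriers themselves move at least twice as far: 2.4 kcal/mol in the median against 0.4 kcal/mol; these numbers leave aside how near the continuum model comes to the truth.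

For this pair the gap's move is 0.5 kcal/mol: within the 0.9 kcal/mol that covers eight cases of ten; the 1,3-dioxolan-2-yl member has the lower barrier in the gas phase and in the conductor-like model of acetonitrile alike: the order holds.

How often such an estimate holds was counted on some computed cases of the class; for further cases it may hold less often.

Outside that comparison, on the same geometries, the more reliable ωB97M-V/def2-TZVP gives gas-phase barriers of 35.0 kcal/mol for the propyl member and 33.3 kcal/mol for the 1,3-dioxolan-2-yl member.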